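Start with what the forecaster could see, and what it could not. It had the drawn structures, the list of bonds that change, the level and the medium. It had no number from the calculation. You are in the same position for the next few minutes, so look at the molecule with me.

The reactant is `CNC(=O)CC(C)C(C)C`, and with the labels on the reacting atoms the step reads `CC(C)C(C)C[C:6](=O)[NH:8][CH3:4]>>CC(C)C(C)C[CH:6]=O.[NH:8]=[CH2:4]`. The nitrogen N8 carries a methyl group, whose carbon is C4, and it is bonded to the carbonyl carbon C6. One hydrogen of that methyl group, H4, changes its partner. C4-H4 breaks, C6-H4 forms, and N8-C6 breaks. What comes out? Two fragments, `CC(C)C(C)C[CH:6]=O` and `[CH2:4]=[NH:8]`. Which atoms take part? C4, H4, C6 and N8, and at the transition state they form a ring of four atoms.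

Now the forecast. The forecaster reasoned that a hydrogen shift through so small a ring would be geometrically cramped, with poor orbital overlap for the transfer. It reasoned that stretching N8-C6 would destroy the delocalisation of the nitrogen lone pair into the carbonyl group. The forecaster thought that neither polar extreme would be helped, since it judged the carbonyl carbon a poor taker of a hydride-like hydrogen and the methyl hydrogen not especially acidic. The forecaster assumed that the branched alkyl chain on C6 would change little. From all this it expected a barrier in the range of thermal decompositions through four centres. For the geometry, the forecaster pictured the hydrogen roughly midway, with C4-H4 clearly stretched. It expected N8-C6 to be substantially elongated, since it thought the imine could form only with that cleavage in progress. The transition state should therefore be central.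

Now to the optimised saddle point, beginning with the hydrogen. How long is the bond that lets it go? In the reactant you find C4-H4 measuring 1.10 Å at the reactant end of the path, and further on comes C4-H4 measuring 1.46 Å at the transition state. The forecast of 1.40 Å for C4-H4 came out 0.06 Å too short, which counts as a hit. On the other side of the hydrogen the structure has C6-H4 measuring 1.34 Å, and C4-H4 at the transition state, 1.46 Å, is longer than C6-H4, 1.34 Å.

And the amide bond? It starts with N8-C6 measuring 1.37 Å at the reactant end of the path, and the saddle point shows N8-C6 measuring 1.91 Å at the transition state. For this distance, the forecast of 1.90 Å for N8-C6 came out 0.01 Å too short, which counts as a hit.

What moves in the imaginary mode? The structure has a single imaginary frequency of 1371i cm-1. Within that motion, of the stretching of the three forming and breaking bonds in the imaginary mode, C4-H4 makes up 52%, and of the stretching of the three forming and breaking bonds in the imaginary mode, C6-H4 makes up 45%. For the remaining bond, of the stretching of the three forming and breaking bonds in the imaginary mode, N8-C6 makes up 3%.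

Next, how high is the climb? A convention is needed here: the level is ωB97M-V/def2-TZVP//B3LYP-D3(BJ)/def2-SVP in the gas phase and the energies are given in electronic energy, unless something else is named; a barrier is counted from the minimum at the reactant end of the path. The calculation finds a 91.6 kcal/mol barrier in electronic energy above the minimum at the reactant end of the path at ωB97M-V/def2-TZVP//B3LYP-D3(BJ)/def2-SVP in the gas phase. As to that height, the blind forecast of 80.0 kcal/mol for the barrier in electronic energy above the minimum at the reactant end of the path at ωB97M-V/def2-TZVP//B3LYP-D3(BJ)/def2-SVP in the gas phase came out 11.6 kcal/mol too low. The fragments lie at a 36.8 kcal/mol reaction energy in electronic energy between the minima at the two ends of the path at ωB97M-V/def2-TZVP//B3LYP-D3(BJ)/def2-SVP in the gas phase.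

Finally, where on the way from reactant to products does the saddle point stand? For that you need bond orders, and the charges are IAO charges and the bond orders are of Wiberg's kind, in the IAO basis, at B3LYP-D3(BJ)/def2-SVP. For the hydrogen's new bond, C6-H4 has covered 52% of the way to its product bond order at the transition state. For its old one, C4-H4 has covered 63% of the way to its product bond order, and N8-C6 has covered 63% of the way to its product bond order. Across the set, on average the three forming and breaking bonds stand at 59% of their change in bond order, with a synchronicity of 0.94 at the transition state. The path has a single stage. On the position of the saddle point, the blind forecast that the transition state would be central holds: the transition state is central.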